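Which bond forms in `c1(OC[CH:9]=[CH2:6])[c:1]cc2c(c3c4n2c(ccc4ncc3)=O)c1OC>>O(C)c1c2OC[C@@H:9]([CH2:6])[c:1]2cc2c1c1c3n2c(=O)ccc3ncc1`, how long is it at the transition state, and how high does the barrier lie?

In the reactant C1 is an aryl carbon with an unpaired electron and no hydrogen. Its ring neighbour carries the allyloxy chain, and the next ring carbon along carries a methoxy group. C9 is the internal carbon of the chain's alkene, and C6 is its terminal methylene. Across the arrow, C9-C1 forms and C6-C9 becomes single. The product carries its unpaired electron on the methylene C6. This is a five-membered ring closure by an aryl radical onto an allyl group.

The forecaster reasoned that the aryl radical would be very reactive because its unpaired electron lay in an in-plane orbital with substantial s character. It expected an early transition state with a long forming bond. The forecaster thought that the constraints of the tether would stretch that bond slightly. It expected that twisting the chain would add a small cost. The forecaster reasoned that the free energy barrier would exceed the enthalpic one because rotors would be frozen in the cyclic transition state.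

The computed saddle point has C9-C1 measuring 2.35 Å at the saddle, beside C6-C9 at 1.34 Å at the transition state. The forecast of 2.32 Å for C9-C1 is 0.03 Å shorter than the calculated value. The reactant alkene has C6-C9 measuring 1.32 Å at the reactant end. The product structure has C6-C9 of length 1.48 Å at the path's product end and a C9-C1 distance of 1.52 Å at the path's end.

Now the height of the barrier. Barriers start from the starting minimum, as gas-phase free energy (298 K, 1 atm, Grimme's treatment of low modes). Energies and structures are those of the neural network potential OrbMol v2. This step has a 2.5 kcal/mol barrier. Concerning this height, the blind forecast of 6.0 kcal/mol for the barrier lies 3.5 kcal/mol over the calculated value. For the overall change, the calculation gives a reaction energy of -34.5 kcal/mol between the path's two minima. The barrier belongs to a single initial conformer. The potential aims to copy ωB97M-V/def2-TZVPD.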